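Start with the groups around the reacting atoms in `N#C[C:9]1=[CH:5][CH:2]=[CH:3]C1.CC1(C)CC(C)(C)[C:8]1=[S:4]>>CC1(C)CC(C)(C)[C:8]12[C@@:9]1(C#N)C[C@H:3]([CH:2]=[CH:5]1)[S:4]2`. As drawn, from left to right, this step is a hetero-Diels-Alder reaction of a diene with a thiocarbonyl compound.

The diene is a five-membered carbon ring. C9 and C3 are the two ends of the diene, and a methylene carbon links them on the far side of the ring. C9 carries a cyano group and no hydrogen, while C3 carries one hydrogen. The inner carbons, C5 and C2, carry one hydrogen each. The partner is a four-membered carbon ring with a thione carbon, C8, double-bonded to the sulfur S4. Both ring neighbours of C8 carry two methyl groups each, and the remaining ring atom is a methylene carbon.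

Two bonds form: C9-C8 joins the cyano-bearing end of the diene to the thione carbon, and C3-S4 joins the other end to sulfur. C8-S4 drops to a single bond. C9-C5 drops to a single bond, C2-C3 drops to a single bond, and C5-C2 rises to a double bond.

The product has a new six-membered ring of C8, C9, C5, C2, C3 and S4, with the methylene carbon bridging C9 and C3. C8 is now a spiro atom shared with the four-membered ring, C9 is a quaternary carbon bearing the cyano group, and C3 bears S4 and one hydrogen.

The geometries come from B3LYP-D3(BJ)/def2-SVP; the barriers, electronic energies in the gas phase, count from the separated molecules. -14.4 kcal/mol: by so much this step's barrier moves from B3LYP/def2-SVP, 27.2 kcal/mol, to B3LYP-D3(BJ)/def2-SVP, 12.8 kcal/mol. The median move among 148 steps of its class computed alike is -12.4 kcal/mol; eight of ten of those steps lie between -14.7 kcal/mol and -9.6 kcal/mol: this step lies inside that span. Add the class's median to a barrier at B3LYP/def2-SVP: in eight of ten or more of these steps the sum lay within 2.8 kcal/mol of the barrier at B3LYP-D3(BJ)/def2-SVP; on a next step of the class allow for as much. If nothing is added, this step's barrier at B3LYP/def2-SVP is 14.4 kcal/mol off the one at B3LYP-D3(BJ)/def2-SVP; the sum comes to 14.8 kcal/mol with the median, 2.0 kcal/mol away: within the allowance. This step is itself among the 148 steps counted.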